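The bonds to be made and broken in `C1CC([C:7]2=[CH:2][CH2:6]O[CH2:1]2)C1>>C1CC([c:7]2[cH:2][cH:6]o[cH:1]2)C1.[H][H]` are three: H1-H6 forms, H1-C1 breaks and C6-H6 breaks. Read the left side from its ring. It is five-membered, running from C7 through C2, C6, the oxygen and C1 back to C7, and it is drawn with one double bond, C7-C2. C7 also carries the cyclobutyl group, a four-membered ring whose bonds stand outside the change. C1 and C6 are the two saturated ring carbons: each is bonded to the oxygen and each bears two hydrogens. H1 is one of the pair on C1, and H6 is one of the pair on C6. So the new bond joins hydrogens from two different carbons, four bonds apart as drawn along the path through the oxygen. Each of these carbons keeps one hydrogen, and C2 keeps its own.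

Now count the bonding pairs. Two pairs leave carbon-hydrogen bonds. One of them ends up in H1-H6, and the other stays in the ring, which carries two double bonds in the furan on the right when that ring is written with alternating bonds. C1-C7 rises to a double bond, C2-C6 rises to a double bond, and C7-C2 drops to a single bond. The ring atoms keep their neighbours throughout, and the oxygen takes part in none of these changes. The step is thus the loss of dihydrogen from a dihydrofuran, and the cyclobutyl group stands on C7 at both ends. How high is the saddle point that links these two ends?

No structure was relaxed in a solvent: each number there rests on single points at the gas-phase geometries and is set against the gas phase; energies are electronic, at B3LYP-D3(BJ)/def2-SVP, the barrier counted from the minimum at the reactant end of the path; 0.5 kcal/mol or less counts as about the same. The calculation finds a barrier of 51.1 kcal/mol in the gas phase for this step. In the conductor-like model acetonitrile raises the barrier by 0.1 kcal/mol and toluene raises it by 0.1 kcal/mol: both count as about the same as in the gas phase. In SMD acetonitrile raises the barrier by 0.1 kcal/mol and toluene raises it by 0.2 kcal/mol: both count as about the same as in the gas phase. For each solvent the two continuum models, the conductor-like one and SMD, give barriers within 0.5 kcal/mol of each other. The charges are IAO charges. The named atoms are the ring carbons C1, C2, C6 and C7 and the hydrogens H1 and H6; at them H1-C1 and C6-H6 break, H1-H6 forms, C1-C7 and C2-C6 rise to double bonds, and C7-C2 drops to a single bond. Signs aside, the named atoms bear 0.27 e less charge at the transition state than at the reactant end of the path. In every 100 steps computed alike whose named atoms bear over 0.10 e less charge, signs aside, at the transition state, acetonitrile in the conductor-like model lowers the barrier in 31, raises it in 33 and leaves it about the same in 36: this step belongs to the 36 with about the same barrier; in SMD acetonitrile leaves this step's barrier about the same.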